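Bonds to make and break, read off `COC[CH2:8][C:3](=O)[N:6]=[N+:7]=[N-:4]>>COC[CH2:8][N:6]=[C:3]=O.[N:7]#[N:4]`: C8-N6 forms, C8-C3 breaks, N6-N7 breaks. As drawn, from left to right, this step is a Curtius rearrangement.

Note to self, start with the reactant, `COC[CH2:8][C:3](=O)[N:6]=[N+:7]=[N-:4]`. It is an acyl azide on a short open chain: a methoxy group, two methylene carbons, then the carbonyl carbon C3, and on C3 the azide chain N6, N7, N4. C8 is the methylene carbon bonded to C3. It bears two hydrogens and the other methylene carbon, and that neighbour bears the methoxy oxygen. C3 has three partners as drawn: the carbonyl oxygen, C8 and N6. N6 is joined to C3 by a single bond and to N7 by a double bond. N7 carries the formal plus charge, N4 carries the formal minus charge, and N7-N4 is drawn double.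

Now the two products. In the isocyanate `COC[CH2:8][N:6]=[C:3]=O`, C8-N6 is the new bond, and C3-N6 rises to a double bond. C3 now bears the carbonyl oxygen and N6, each by a double bond, and N6 bears C8 and C3. N7-N4 rises to a triple bond, and those two atoms leave as dinitrogen, `N#N`. Both formal charges are gone. The methoxy group and the neighbouring methylene carbon take part in none of these bond changes. No ring appears in any of the three drawn molecules.

Electronic energies in the gas phase, barriers from the reactant at its lowest located minimum; both levels on geometries from B3LYP-D3(BJ)/def2-SVP. This step's barrier is 32.4 kcal/mol at M06-2X/def2-TZVP and 28.9 kcal/mol at ωB97M-V/def2-TZVP: it moves by -3.5 kcal/mol. The class's own record, 203 steps computed alike: a median move of -3.8 kcal/mol, eight of ten from -4.3 kcal/mol to -3.4 kcal/mol: this step lies inside that span. For a next step of this class computed alike: add the class's median to the barrier at M06-2X/def2-TZVP and allow for 0.5 kcal/mol: so near the sum came to the barrier at ωB97M-V/def2-TZVP in eight of ten or more of these steps. This step's own sum, 28.6 kcal/mol, misses its barrier at ωB97M-V/def2-TZVP by 0.3 kcal/mol: within the allowance.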